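What could the forecaster see, and what stayed hidden from it? It saw the drawn structures and the bonds that change, while every number of the calculation stayed out of its sight. The reaction as drawn is `C1O[C:6]1=[CH2:9].[H]/N=C\[NH:1][CH3:5]>>[H]/N=C\[N:1]=[CH2:5].C1O[CH:6]1[CH3:9]`. To name the molecules, Partner A is `[H]/N=C\[NH:1][CH3:5]`, which bears N1, H1, C5 and H5, and partner B is `[CH2:9]=[C:6]1CO1`, which bears C6 and C9.

What can be read off the drawing? C6 belongs to a three-membered ring with an oxygen atom, and C9 is the methylene carbon outside that ring. N1 carries the methyl carbon C5 and a carbon that is double-bonded to a further nitrogen. H1 moves from N1 to C6, and H5 moves from C5 to C9. C9-H5 and C6-H1 form, H5-C5 and H1-N1 break, C5-N1 rises to a double bond and C6-C9 drops to a single bond. The reacting atoms N1, H1, C6, C9, H5 and C5 make a ring of six atoms at the transition state.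

The forecaster reasoned that the main cost would lie in stretching a nitrogen-hydrogen bond and a carbon-hydrogen bond at once. It reasoned that the change at C6 from planar to tetrahedral should soften that cost. The forecaster argued that conjugation at the new double bond on N1 should soften it further. It judged the nitrogen-hydrogen bond the easier one to stretch. The forecaster thought C6 the more activated acceptor. It expected the transfer of H1 to be somewhat further on than the transfer of H5, with the forming C6-H1 distance the shorter of the two. The forecaster pictured a strongly reorganizing step and expected a central transition state.

Before any energy can be named, one thing has to be fixed: energies are given in electronic energy at ωB97M-V/def2-TZVP//B3LYP-D3(BJ)/def2-SVP in the gas phase, unless something else is named, and a barrier is counted from the separated molecules.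

What is the balance between the two sides? The calculation gives a -4.8 kcal/mol reaction energy in electronic energy between the separate, relaxed molecules of the two sides at ωB97M-V/def2-TZVP//B3LYP-D3(BJ)/def2-SVP in the gas phase.

And how high is the climb? With the saddle point and the minima on both sides kept as optimised at B3LYP-D3(BJ)/def2-SVP, the barrier in electronic energy above the separated molecules in the gas phase comes to 44.0 kcal/mol at B3LYP-D3(BJ)/def2-SVP, 53.9 kcal/mol at M06-2X/def2-TZVP and 54.6 kcal/mol at ωB97M-V/def2-TZVP. The blind forecast of 40.0 kcal/mol for the barrier in electronic energy above the separated molecules at ωB97M-V/def2-TZVP//B3LYP-D3(BJ)/def2-SVP in the gas phase came out 14.6 kcal/mol too low.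

What does it cost to bring each molecule into shape for that climb? The electronic distortion energy of partner B at B3LYP-D3(BJ)/def2-SVP in the gas phase, 23.0 kcal/mol, is smaller than that of partner A, 50.4 kcal/mol. Set beside these figures is an electronic interaction energy of -29.5 kcal/mol between the two distorted partners at the transition state at B3LYP-D3(BJ)/def2-SVP in the gas phase. Which pairing of frontier orbitals has the narrower gap? The gap from the HOMO of partner A to the LUMO of partner B at B3LYP-D3(BJ)/def2-SVP, 6.9 eV, is smaller than the gap from the HOMO of partner B to the LUMO of partner A at B3LYP-D3(BJ)/def2-SVP, 7.8 eV.

Now the geometry, which needs checking bond by bond. For the new bond at C9, the optimised structure has a C9-H5 distance of 1.32 Å at the transition state, against a C9-H5 distance of 1.10 Å at the product end of the path. The blind forecast of 1.55 Å for C9-H5 at the transition state came out 0.23 Å too long.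

The new bond at C6 comes next, with a C6-H1 distance of 1.46 Å, against a C6-H1 distance of 1.10 Å at the product end of the path. The blind forecast of 1.40 Å for C6-H1 at the transition state came out 0.06 Å too short, which counts as a hit.

What of the two bonds being given up? They start from an H5-C5 distance of 1.10 Å at the reactant end of the path and an H1-N1 distance of 1.02 Å. In the optimised structure stand an H5-C5 distance of 1.44 Å at the transition state and an H1-N1 distance of 1.19 Å.

Lengths alone leave a question open, and bond orders are needed to answer it: bond orders are Wiberg bond orders in the IAO basis, at B3LYP-D3(BJ)/def2-SVP. Among the new bonds, the bond order of C9-H5 at the transition state, 0.54, is larger than that of C6-H1, 0.34. Among the bonds being given up, the bond order of H5-C5 at the transition state, 0.41, is smaller than that of H1-N1, 0.56. The two heavy-atom bonds show a bond order of 1.31 for C5-N1 at the transition state and a bond order of 1.29 for C6-C9.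

How far has each transfer come? For the hydrogen travelling to C9, H5-C5 stands at 57% of its change in bond order, and C9-H5 stands at 56% of its change in bond order. For the hydrogen travelling to C6, H1-N1 stands at 35% of its change in bond order, and C6-H1 stands at 37% of its change in bond order. The blind forecast that the transfer of H1 would be further on than that of H5, with C6-H1 the shorter forming distance, does not hold. For the ring as a whole, the four forming and breaking bonds have made 46% of their change in bond order on average, and the calculation reports a synchronicity of 0.85 at the transition state.

Does anything stop along the way? The path has a single stage.

As to the position of the transition state, the blind forecast that the transition state would be central holds: the transition state is central.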